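Which bonds change in `C/[CH:2]=[C:7](\C)N.C[CH2:4][O:3]N>>C[CH:2]([C:7](C)(N)[O:3]N)[CH2:4]C`, and what does the barrier of this step come to in two kinds of calculation on one set of geometries? The steps classed with this one are steps that start from two molecules, taken from a public data set and computed anew; they share one pattern of bonds with it: a carbon-carbon bond forms, a carbon-oxygen bond forms, a carbon-oxygen bond breaks and a carbon-carbon double bond becomes a single bond. For the class it counts which bonds change and which of them share an atom, nothing else in the molecules; no member has more than 10 non-hydrogen atoms. C4-C2 and O3-C7 have to be made, C4-O3 has to be broken, and C7-C2 drops to a single bond. The first molecule is an enamine: its double bond C7-C2 joins C2, which carries one hydrogen and a methyl group, to C7, which carries a methyl group and an amino group. The second molecule has a methylene carbon, C4, that carries a methyl group and is bonded to O3, and O3 is bonded in turn to the nitrogen of an amino group. In this step the ethyl group leaves O3 and attaches to C2 by way of C4, and O3 attaches to C7. At the saddle point the reacting atoms C2, C7, O3 and C4 form a ring of four atoms. In the product, C2 bears a hydrogen, a methyl group, C7 and the ethyl group; C7 bears a methyl group, an amino group, C2 and O3; and O3 links C7 to the nitrogen of its amino group. Electronic energies in the gas phase, barriers from the separated molecules; both levels on geometries from B3LYP-D3(BJ)/def2-SVP. 75.8 kcal/mol at B3LYP/def2-SVP, 67.5 kcal/mol at B3LYP-D3(BJ)/def2-SVP: this step's barrier moves by -8.3 kcal/mol between the two. In its class, 179 steps computed alike, the same change comes to -6.4 kcal/mol in the median and to between -8.1 kcal/mol and -5.2 kcal/mol in eight of ten: this step lies under the lower end of that span. What carries over to a next step computed alike is the barrier at B3LYP/def2-SVP plus the class's median, with an allowance of 1.7 kcal/mol, as an estimate of the barrier at B3LYP-D3(BJ)/def2-SVP: the sum lay that near in eight of ten or more of the steps counted. With nothing added this step's barriers at B3LYP/def2-SVP and at B3LYP-D3(BJ)/def2-SVP lie 8.3 kcal/mol apart; the sum with the median, 69.4 kcal/mol, is 1.9 kcal/mol off, outside the allowance. This step is one of the 179 steps counted.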